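The forecaster could see the two structures, the bonds that change, the level and the medium. It could see no number of the calculation, and what it had in hand was this: `FC(F)[C:3]#[N+:5][S-:8].CC(C)(C)[C:6]#[CH:4]>>CC(C)(C)[c:6]1[s:8][n:5][c:3](C(F)F)[cH:4]1`.

The step drawn here, read from left to right, is a 1,3-dipolar cycloaddition of a nitrile sulfide to an alkyne.

Partner A is `FC(F)[C:3]#[N+:5][S-:8]`, which bears C3, N5 and S8, and partner B is `[CH:4]#[C:6]C(C)(C)C`, which bears C4 and C6. In partner A, C3 carries the difluoromethyl group, and N5 stands between C3 and S8. In partner B, C6 carries the tert-butyl group, and C4 is the terminal alkyne carbon with its hydrogen. The product holds a five-membered ring. Two bonds form, C3-C4 and S8-C6.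

What barrier could one look for from these structures alone? The forecaster reasoned that a nitrile sulfide should be an unusually reactive partner. It expected the sulfur end to bring a high-lying lone-pair orbital. The forecaster argued that the difluoromethyl group on C3 should pull down the empty orbital of partner A. That should tighten the contact with an alkyl-substituted alkyne and ease the climb further. The tert-butyl group on C6 was thought to add a slight cost at most, because sulfur would approach that carbon at a long distance. The forecaster concluded that the barrier above the separated molecules should be low.

How far apart should the reacting atoms stand at the transition state? The forecaster expected C3-C4 at the forming distance that a carbon-carbon bond usually shows in a cycloaddition of this kind. It reasoned that S8-C6 should be intrinsically longer. It also argued that this bond should stay well away from its final length, since it would involve the hindered, substituted carbon.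

Where on the path should the transition state lie? The forecaster inferred an early one, because the barrier should be low and the ring closure should release a great deal of energy.

Now the calculation takes over. What follows is electronic energy at ωB97M-V/def2-TZVP on geometries from B3LYP-D3(BJ)/def2-SVP in the gas phase wherever nothing else is named, with each barrier counted from the separated molecules.

How many stages are there, and how high is the climb? The path has a single stage, with a saddle point that carries a single imaginary frequency of 325i cm-1. The climb to that saddle point comes out as a 7.5 kcal/mol barrier in electronic energy above the separated molecules at ωB97M-V/def2-TZVP//B3LYP-D3(BJ)/def2-SVP in the gas phase. The blind forecast of 11.0 kcal/mol for the barrier in electronic energy above the separated molecules at ωB97M-V/def2-TZVP//B3LYP-D3(BJ)/def2-SVP in the gas phase came out 3.5 kcal/mol too high.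

What of the whole step, from one side of the equation to the other? Here the calculation arrives at a reaction energy in electronic energy between the separate, relaxed molecules of the two sides at ωB97M-V/def2-TZVP//B3LYP-D3(BJ)/def2-SVP in the gas phase that comes to -96.7 kcal/mol.

Next come the distances at the saddle point. The optimised structure has C3-C4 measuring 2.16 Å at the transition state. The forecast of 2.20 Å for C3-C4 came out 0.04 Å too long, which counts as a hit.

The sulfur end comes next, where the same structure has S8-C6 measuring 3.32 Å. The forecast of 2.65 Å for S8-C6 came out 0.67 Å too short.

What do these bonds reach once the ring has closed? The computed ring has C3-C4 measuring 1.43 Å at the product end of the path and S8-C6 measuring 1.74 Å.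

What does the saddle-point shape cost each partner, and what comes back? The electronic distortion energy of partner A at B3LYP-D3(BJ)/def2-SVP in the gas phase, 8.8 kcal/mol, is larger than that of partner B, 5.9 kcal/mol. Against that stands an electronic interaction energy of -13.6 kcal/mol between the two distorted partners at the transition state at B3LYP-D3(BJ)/def2-SVP in the gas phase.

How do the frontier orbitals of the separated partners stand? Partner A comes with the HOMO of partner A at -6.7 eV at B3LYP-D3(BJ)/def2-SVP and the LUMO of partner A at -1.5 eV at B3LYP-D3(BJ)/def2-SVP. Partner B comes with the HOMO of partner B at -7.3 eV at B3LYP-D3(BJ)/def2-SVP and the LUMO of partner B at 1.3 eV at B3LYP-D3(BJ)/def2-SVP. Between the two, the gap from the HOMO of partner A to the LUMO of partner B at B3LYP-D3(BJ)/def2-SVP, 8.0 eV, is larger than the gap from the HOMO of partner B to the LUMO of partner A at B3LYP-D3(BJ)/def2-SVP, 5.8 eV.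

Has charge passed between the partners by the saddle point? By bond order is meant the Wiberg bond order in the IAO basis, by charge the IAO charge, at B3LYP-D3(BJ)/def2-SVP. Partner A has taken up 0.07 e of charge at the transition state, and partner B has given up 0.07 e of charge at the transition state.

The last question is how far the bonds have come. The forming pair shows a bond order of 0.27 for C3-C4 at the transition state and a bond order of 0.15 for S8-C6. Within the partners the calculation has a bond order of 2.17 for C3-N5 and a bond order of 2.61 for C4-C6. In the motion across the saddle point, of the stretching of the two forming bonds in the imaginary mode, C3-C4 makes up 90%, and of the stretching of the two forming bonds in the imaginary mode, S8-C6 makes up 10%. Along the path C3-C4 changes before S8-C6. C3-C4 has made 21% of its change in bond order at the transition state, and S8-C6 has made 12% of its change in bond order. The two forming bonds have made 17% of their change in bond order on average, with a synchronicity of 0.74 at the transition state. The blind forecast that the transition state would be early holds: this is an early transition state.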